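Study notes, one step, as drawn: `n1(c(C[N:6](C)C)cc2c1ccc(c2)-c1[nH]c(=O)c(C(O)=O)c(c1)O)C.[CH3:7][Br:4]>>[nH]1c(=O)c(C(O)=O)c(cc1-c1cc2c(cc1)n(C)c(C[N+:6](C)(C)[CH3:7])c2)O.[Br-:4]`

What sits on the reacting atoms? N6 in the substrate is a tertiary amine nitrogen: it carries two methyl groups and a methylene group. That methylene joins N6 to a fused ring system. The system has a five-membered ring with a methyl group on its ring nitrogen, and its six-membered carbocycle carries one further six-membered ring. That further ring has a ring nitrogen and bears hydroxyl, carboxylic acid and ring carbonyl groups. On the other side, C7 of the bromomethane has three hydrogens and Br4 attached, and nothing else.

Now the bonds. One bond forms, N6-C7, and one breaks, C7-Br4. In the product N6 has four carbon neighbours and a formal positive charge, and Br4 stands alone as bromide. In kind, the step is an SN2 attack on an alkyl halide by a tertiary amine.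

Open questions for me to work through. How long are N6-C7 and C7-Br4 at the saddle point? What are their bond orders in that structure? Which partner gives electrons? How large is the barrier?

Lengths come first. The optimised saddle point has N6-C7 of length 1.95 Å and C7-Br4 at 2.46 Å in the transition state. For the two outer pictures, the calculation shows C7-Br4 at 1.94 Å in the path's first minimum, and then N6-C7 measuring 1.50 Å at the end of the path.

Next, the bond orders, and a note on terms for later me. Bond orders (Wiberg) and charges were taken from GFN2-xTB. The saddle point carries an N6-C7 bond order of 0.38 at the saddle, alongside a C7-Br4 bond order of 0.56.

Which way does the charge go between the two partners? The substrate has given up charge at the transition state, and the bromomethane has taken up charge at the transition state.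

That leaves the height of the step. Gas-phase electronic energy is meant, measured from the separate molecules, where nothing else is named. OrbMol v2 (a neural network potential) produced both energies and geometries. For this step, the calculation comes out with a barrier of 24.4 kcal/mol. The path started from a single starting conformer. The potential approximates ωB97M-V/def2-TZVPD.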